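`C[c:6]1nc[cH:8][n:2][n:9]1.CS[C:3]#[CH:5]`

A methyl group sits on C6 of the ring, and a methylthio group sits on C3 of the alkyne, in the step as drawn: `C[c:6]1nc[cH:8][n:2][n:9]1.CS[C:3]#[CH:5]>>CS[c:3]1[c:6](C)nc[cH:8][cH:5]1.[N:2]#[N:9]`. As drawn, from left to right, this step is a Diels-Alder reaction of a triazine or pyridazine with an alkyne in which dinitrogen leaves in the same kinetic step. From the saddle point the path followed at this level leads down to the aromatic ring and dinitrogen and passes the bicyclic adduct's geometry without stopping at a minimum.

Two molecules stand on the left. One is `C[c:6]1nc[cH:8][n:2][n:9]1`, a triazine: a ring of six atoms, three of them carbon and three nitrogen, with N2 and N9 bonded to each other. The other is `[CH:5]#[C:3]SC`, an alkyne whose C3 and C5 share the triple bond. C6 has N9 and the third ring nitrogen as neighbours. C8 has N2 on one side and a ring carbon on the other, and it carries one hydrogen. C5 also carries one hydrogen. Two molecules stand on the right as well. One is `CS[c:3]1[cH:5][cH:8]cn[c:6]1C`, a pyridine: a ring of six atoms, five of them carbon and one nitrogen. The other is `[N:2]#[N:9]`, dinitrogen. The new bonds on the product side are C6-C3 and C8-C5, which bring both alkyne carbons into the ring. The bonds that are gone are C6-N9 and N2-C8, which cut N2 and N9 out of the ring. N9-N2 is a ring bond on the left and the triple bond of dinitrogen on the right. C3-C5 is the alkyne's triple bond on the left and a ring bond on the right.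

Reaction energies are differences between the separate, relaxed molecules of the two sides; all energies are electronic energies in the gas phase; both levels are run on one set of geometries, from B3LYP-D3(BJ)/def2-SVP. This step's reaction energy is -94.6 kcal/mol at B3LYP/def2-SVP and -98.9 kcal/mol at B3LYP-D3(BJ)/def2-SVP; that is a shift of -4.3 kcal/mol. Within the class, over 156 counted steps, the median shift is -3.9 kcal/mol, with eight of ten between -5.6 kcal/mol and -2.8 kcal/mol; this step is among those counted and lies inside that span. For a further step in this class, take 3.9 kcal/mol off the value at B3LYP/def2-SVP, and the result estimates that step's reaction energy at B3LYP-D3(BJ)/def2-SVP, give or take 1.7 kcal/mol, that span's farthest reach from its median; such a margin covers the move from one level to the other and says nothing of the error left at the second. This step by the rule: -94.6 kcal/mol less 3.9 kcal/mol comes to -98.5 kcal/mol; at B3LYP-D3(BJ)/def2-SVP the calculation gives -98.9 kcal/mol; the two values lie 0.4 kcal/mol apart, inside the margin.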